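In `Cl/[CH:8]=[CH:2]/[O:5][CH2:6][C:7]#[CH:4]>>Cl[C@H:8]([CH:4]=[C:7]=[CH2:6])[CH:2]=[O:5]` a chlorine atom and one hydrogen sit on C8, one end of the carbon-carbon double bond of the reactant, and O5 and one hydrogen sit on C2, its other end; as drawn, the chlorine and O5 stand trans across that double bond. O5 is the oxygen of an ether, and its second carbon neighbour is C6, a methylene carbon. C6 is joined to C7, the inner carbon of a terminal alkyne, whose outer carbon C4 bears one hydrogen. As drawn, from left to right, this step is a propargyl Claisen-type [3,3]-sigmatropic rearrangement to an allene. The chain of reacting atoms runs from C8 through C2, O5, C6 and C7 to C4, and its two ends are the carbons that become bonded. C8-C4 forms as the new carbon-carbon bond. O5-C6 breaks, which parts the oxygen from the methylene carbon. The four remaining bonds of the chain change order: C2-O5 rises to a double bond, C8-C2 drops to a single bond, C6-C7 rises to a double bond, and C7-C4, a triple bond in the reactant, drops to a double bond. At the saddle point these six atoms form a ring. The carbon-chlorine bond is untouched by the step. What is new in the product `[CH2:6]=[C:7]=[CH:4][C@@H:8](Cl)[CH:2]=[O:5]` is an aldehyde group, in which C2 bears one hydrogen and a double bond to O5, and an allene, in which C7 stands between C4 and the methylene end C6. C8 now bears the chlorine, one hydrogen, C2 and C4, and it is drawn as a stereocentre of one configuration. Electronic energies in the gas phase, barriers from the reactant at its lowest located minimum; both levels on geometries from B3LYP-D3(BJ)/def2-SVP. -1.2 kcal/mol: by so much this step's barrier moves from B3LYP-D3(BJ)/def2-SVP, 25.6 kcal/mol, to B3LYP-D3(BJ)/def2-TZVP, 24.4 kcal/mol. Among the 112 steps of its class computed alike the median move is -1.1 kcal/mol; between -1.8 kcal/mol and +0.3 kcal/mol lie eight of ten: this step lies inside that span. A next step of this class computed alike: its barrier at B3LYP-D3(BJ)/def2-SVP plus the class's median, give or take 1.4 kcal/mol, is what to expect at B3LYP-D3(BJ)/def2-TZVP: it held in eight of ten or more of these steps. For this step the sum is 24.5 kcal/mol and the barrier at B3LYP-D3(BJ)/def2-TZVP 24.4 kcal/mol: 0.1 kcal/mol apart, within the allowance; without the median added the miss is 1.2 kcal/mol; this step is itself among the 112 steps counted.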